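Start with what is drawn: `C[Si:4](C)(C)[N:3]1C[C@H](C(F)F)[C:2]1=[O:1]>>C[Si:4](C)(C)[O:1][C:2]1=[N:3]C[C@@H]1C(F)F`. On the left a trimethylsilyl group sits on N3: its silicon, Si4, carries three methyl groups and has N3 as its fourth neighbour. Next to N3 stands C2, a carbonyl carbon double-bonded to O1. The step drawn here, read from left to right, is a 1,3-shift of a silyl group from nitrogen to oxygen.

What is the reactant, then? It is a lactam with a four-membered ring. Going round from N3 you meet a methylene carbon, then a ring carbon bearing one hydrogen and a difluoromethyl group, then C2, which is bonded to N3. So N3 has three neighbours: Si4, C2 and that methylene carbon. C2 also has three: O1, N3 and the ring carbon with the difluoromethyl group. That group stands one carbon along from C2, and none of its bonds changes in this step. O1 has C2 as its one neighbour, and the molecule carries no formal charges.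

Which bonds change? Four, all among the four labelled atoms. Si4-O1 forms and Si4-N3 breaks. N3-C2 rises to a double bond, and C2-O1 drops to a single bond.

What is new in the product? O1 now bears the trimethylsilyl group, and the four-membered ring holds a carbon-nitrogen double bond, with N3 bearing no silicon. The ring carbon with the difluoromethyl group keeps its configuration as drawn.

Counted from the reactant at its lowest located minimum: electronic energies, gas phase, geometries from B3LYP-D3(BJ)/def2-SVP throughout. +0.2 kcal/mol: by so much this step's barrier moves from B3LYP-D3(BJ)/def2-SVP, 39.6 kcal/mol, to B3LYP-D3(BJ)/def2-TZVP, 39.8 kcal/mol. For that change the class's median is -0.5 kcal/mol over 77 steps computed alike; eight of ten lie between -0.9 kcal/mol and -0.1 kcal/mol; this step lies over the upper end of that span. What to allow for on a next step of this class computed alike: 0.4 kcal/mol around the barrier at B3LYP-D3(BJ)/def2-SVP with the class's median added, as in eight of ten or more of these steps. Tried on this step: 39.1 kcal/mol expected, 39.8 kcal/mol found at B3LYP-D3(BJ)/def2-TZVP: off by 0.7 kcal/mol, outside the allowance.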